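`Cl[c:9]1o[cH:3][cH:7][cH:8]1.CC(=O)OC[CH:5]=[O:2]`

Chlorine sits on C9 of the furan `Cl[c:9]1o[cH:3][cH:7][cH:8]1`, next to the ring oxygen, and C3 on the other side of that oxygen bears hydrogen. C7 and C8 are the two ring carbons between them. The partner is an aldehyde whose carbon C5 bears hydrogen, the doubly bonded O2 and the group that varies. For the acetoxymethyl member the reaction is drawn as `Cl[c:9]1o[cH:3][cH:7][cH:8]1.CC(=O)OC[CH:5]=[O:2]>>CC(=O)OC[C@@H:5]1[C@H:3]2O[C@:9](Cl)([CH:8]=[CH:7]2)[O:2]1`. Two bonds form, C3-C5 and C9-O2, and the reacting atoms make a ring of six atoms at the transition state. In the drawn product C7-C8 rises to a double bond, while C3-C7, C8-C9 and C5-O2 each drop to a single bond. The ring oxygen of the furan remains as a bridge between C3 and C9.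

What differs stands on C5. The four aldehydes are `CC(=O)OC[CH:5]=[O:2]` (acetoxymethyl), `[O:2]=[CH:5]C1OCCO1` (1,3-dioxolan-2-yl), `[O:2]=[CH:5]C(F)F` (difluoromethyl) and `COC([CH:5]=[O:2])OC` (dimethoxymethyl). Ring size and reacting atoms are common to them, and they divide by the carbon attached to C5. In the difluoromethyl member that carbon bears two fluorines. In the 1,3-dioxolan-2-yl and dimethoxymethyl members it bears two oxygens, tied into a five-membered ring in the former and present as two methoxy groups in the latter. In the acetoxymethyl member it is a methylene that bears one ester oxygen.

The forecaster reasoned that the barrier would depend on how well the aldehyde would accept density from the furan. It reasoned that a carbonyl made poorer by its neighbouring group would reach the transition state at lower cost. The forecaster argued that two fluorines on the carbon next to C5 would give the strongest pull, and it expected that the difluoromethyl member would have the lowest barrier. Two oxygens on that carbon were expected to pull less strongly than two fluorines. The forecaster judged that the tied-back ring of the 1,3-dioxolan-2-yl member would take less room than two free methoxy arms, and it expected that this member would come next, with the dimethoxymethyl member behind it. The forecaster thought that the methylene of the acetoxymethyl member would dilute the pull of the ester oxygen, and it expected that this member would have the highest barrier.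

For the energies, what follows is electronic energy at ωB97M-V/def2-TZVP on geometries from B3LYP-D3(BJ)/def2-SVP in the gas phase, with each barrier counted from the separated molecules, wherever nothing else is named. Now the computed barriers. The blind forecast that the barriers would rise in the order the difluoromethyl member, the 1,3-dioxolan-2-yl member, the dimethoxymethyl member and the acetoxymethyl member holds as far as the calculation tells them apart: in rising order of the barrier in electronic energy above the separated molecules at ωB97M-V/def2-TZVP//B3LYP-D3(BJ)/def2-SVP in the gas phase: the difluoromethyl member, 16.7 kcal/mol, and the 1,3-dioxolan-2-yl member, 17.6 kcal/mol, about the same; the dimethoxymethyl member, 19.6 kcal/mol; the acetoxymethyl member, 21.0 kcal/mol. Across the series the calculation gives a range of 4.3 kcal/mol between the lowest and the highest value of the barrier in electronic energy above the separated molecules at ωB97M-V/def2-TZVP//B3LYP-D3(BJ)/def2-SVP in the gas phase in the series.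

The saddle points come next. By bond order is meant the Wiberg bond order in the IAO basis, by charge the IAO charge, at B3LYP-D3(BJ)/def2-SVP. The transition state is central in all four members. The optimised geometry has C3-C5 at 1.85 Å and C9-O2 at 2.06 Å at the transition state of the acetoxymethyl member, and C3-C5 is further along than C9-O2 at the transition state of the acetoxymethyl member. A second geometry has C3-C5 at 1.80 Å and C9-O2 at 2.10 Å at the transition state of the 1,3-dioxolan-2-yl member, and C3-C5 is further along than C9-O2 at the transition state of the 1,3-dioxolan-2-yl member. The calculation locates C3-C5 at 1.83 Å and C9-O2 at 2.07 Å at the transition state of the difluoromethyl member, and at the transition state of the difluoromethyl member, C9-O2 is less advanced than C3-C5. At the transition state of the dimethoxymethyl member, C9-O2 is less advanced than C3-C5, with C3-C5 at 1.83 Å and C9-O2 at 2.06 Å at the transition state of the dimethoxymethyl member.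

The charges on the carbonyl atoms are the next quantity to set side by side. The computed structures carry -0.51 e on O2 at the transition state of the acetoxymethyl member and -0.53 e on O2 at the transition state of the 1,3-dioxolan-2-yl member. The same atom bears -0.50 e on O2 at the transition state of the difluoromethyl member and -0.50 e on O2 at the transition state of the dimethoxymethyl member. At the carbon end the calculation has 0.13 e on C5 at the transition state of the acetoxymethyl member and 0.11 e on C5 at the transition state of the 1,3-dioxolan-2-yl member. The remaining two structures have 0.10 e on C5 at the transition state of the difluoromethyl member and 0.12 e on C5 at the transition state of the dimethoxymethyl member.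

The computed reaction energies come last. In rising order of the reaction energy in electronic energy between the separate, relaxed molecules of the two sides at ωB97M-V/def2-TZVP//B3LYP-D3(BJ)/def2-SVP in the gas phase: the difluoromethyl member, -6.2 kcal/mol; the 1,3-dioxolan-2-yl member, -4.7 kcal/mol, and the dimethoxymethyl member, -4.7 kcal/mol, about the same; the acetoxymethyl member, -3.4 kcal/mol. Does the reaction energy go along with the barrier here? Among the four members, in every pair that differs in both, the lower barrier in electronic energy above the separated molecules at ωB97M-V/def2-TZVP//B3LYP-D3(BJ)/def2-SVP in the gas phase goes with the lower reaction energy between the separate, relaxed molecules of the two sides; in one further pair the barrier differs though the reaction energy does not.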